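A: Start with the drawn ends of `CC(=O)Oc1ccc(/[N:8]=[C:6](\C)[N:1]=[N+:9]=[N-:5])cc1>>CC(=O)Oc1ccc(-[n:8]2[c:6](C)[n:1][n:9][n:5]2)cc1`. N8 carries the aryl ring with its ester group, C6 carries a methyl group, and N1 opens the azide chain that runs through N9 to N5.

B: What has to change?

A: N8-N5 is the one new bond. The product holds a five-membered ring of four nitrogens and one carbon.

A: The step drawn here, read from left to right, is an azide-tetrazole ring closure.

B: What would a forecaster say of the barrier from the structures alone?

A: The forecaster reasoned that the azide must bend at N9 to let N5 reach N8. It thought this bending would cost energy at the transition state. The forecaster argued that the aryl group should slightly raise the nucleophilicity of N8 and help the closure, but its premise was mistaken, since an aryl group normally makes an imine nitrogen that carries it less nucleophilic. It expected the methyl group on C6 to leave the closure undisturbed. The forecaster expected a barrier set mainly by the bending and the electron reorganization.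

B: And the energy of the closure?

A: The forecaster expected a clearly exothermic closure. It reasoned that a new sigma bond and an aromatic ring should outweigh the pi bonding lost from the azide. The aryl group on the ring nitrogen should add a little further stabilization by conjugation.

B: Now the calculation. What are the terms?

A: The level is ωB97M-V/def2-TZVP//B3LYP-D3(BJ)/def2-SVP in the gas phase and the energies are given in electronic energy, unless something else is named; a barrier is counted from the minimum at the reactant end of the path. Here the calculation arrives at a barrier in electronic energy above the minimum at the reactant end of the path at ωB97M-V/def2-TZVP//B3LYP-D3(BJ)/def2-SVP in the gas phase that comes to 14.9 kcal/mol.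

A: The blind forecast of 18.0 kcal/mol for the barrier in electronic energy above the minimum at the reactant end of the path at ωB97M-V/def2-TZVP//B3LYP-D3(BJ)/def2-SVP in the gas phase came out 3.1 kcal/mol too high.

B: What happens with zero-point energy included?

A: The step then has a barrier in electronic energy with zero-point energy above the minimum at the reactant end of the path at ωB97M-V/def2-TZVP//B3LYP-D3(BJ)/def2-SVP in the gas phase that comes to 14.4 kcal/mol.

B: And the enthalpy?

A: The enthalpy of activation is the enthalpy difference between the saddle point and the reactant minimum. For this closure the calculation has a barrier in enthalpy above the minimum at the reactant end of the path at ωB97M-V/def2-TZVP//B3LYP-D3(BJ)/def2-SVP in the gas phase that comes to 13.9 kcal/mol.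

B: Free energy next?

A: The harmonic treatment gives a barrier in free energy (harmonic, 1 atm) above the minimum at the reactant end of the path at ωB97M-V/def2-TZVP//B3LYP-D3(BJ)/def2-SVP in the gas phase that comes to 14.9 kcal/mol. Changing the standard state gives a barrier in free energy (harmonic, 1 M) above the minimum at the reactant end of the path at ωB97M-V/def2-TZVP//B3LYP-D3(BJ)/def2-SVP in the gas phase that comes to 14.9 kcal/mol.

B: And the low modes?

A: Treated after Grimme, they give a barrier in free energy (low modes after Grimme, 1 atm) above the minimum at the reactant end of the path at ωB97M-V/def2-TZVP//B3LYP-D3(BJ)/def2-SVP in the gas phase that comes to 14.8 kcal/mol. With the other standard state, the step shows a barrier in free energy (low modes after Grimme, 1 M) above the minimum at the reactant end of the path at ωB97M-V/def2-TZVP//B3LYP-D3(BJ)/def2-SVP in the gas phase that comes to 14.8 kcal/mol.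

B: What do other levels give on the same geometries?

A: Keeping the structures of the saddle point and of the minima on both sides as B3LYP-D3(BJ)/def2-SVP gave them, the barrier in electronic energy above the minimum at the reactant end of the path in the gas phase is 14.1 kcal/mol at B3LYP-D3(BJ)/def2-SVP, 16.7 kcal/mol at M06-2X/6-311+G(d,p), 15.3 kcal/mol at ωB97X-D/6-311+G(d,p), 16.3 kcal/mol at ωB97X-D/def2-TZVP and 14.9 kcal/mol at ωB97M-V/def2-TZVP.

B: Set each against the geometry's own level.

A: Taking them in turn, going from B3LYP-D3(BJ)/def2-SVP to M06-2X/6-311+G(d,p)//B3LYP-D3(BJ)/def2-SVP, in electronic energy in the gas phase, raises the barrier, counted from the minimum at the reactant end of the path, by 2.6 kcal/mol. Next, going from B3LYP-D3(BJ)/def2-SVP to ωB97X-D/6-311+G(d,p)//B3LYP-D3(BJ)/def2-SVP, in electronic energy in the gas phase, raises the barrier, counted from the minimum at the reactant end of the path, by 1.2 kcal/mol. With the triple-zeta basis, going from B3LYP-D3(BJ)/def2-SVP to ωB97X-D/def2-TZVP//B3LYP-D3(BJ)/def2-SVP, in electronic energy in the gas phase, raises the barrier, counted from the minimum at the reactant end of the path, by 2.2 kcal/mol.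

B: What about continuum solvent?

A: There are four cases. In the opening case, going from the gas phase to a conductor-like polarizable continuum model of acetonitrile at B3LYP-D3(BJ)/def2-SVP, in electronic energy, moves the barrier, counted from the minimum at the reactant end of the path, by 0.5 kcal/mol, which counts as about the same. In the second, going from the gas phase to the SMD (solvation model based on density) continuum model of acetonitrile at B3LYP-D3(BJ)/def2-SVP, in electronic energy, lowers the barrier, counted from the minimum at the reactant end of the path, by 1.2 kcal/mol. In the third, going from the gas phase to a conductor-like polarizable continuum model of toluene at B3LYP-D3(BJ)/def2-SVP, in electronic energy, moves the barrier, counted from the minimum at the reactant end of the path, by 0.2 kcal/mol, which counts as about the same. In the fourth, going from the gas phase to the SMD (solvation model based on density) continuum model of toluene at B3LYP-D3(BJ)/def2-SVP, in electronic energy, moves the barrier, counted from the minimum at the reactant end of the path, by 0.9 kcal/mol, which counts as about the same.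

B: Where does the step lead?

A: The geometry's own level gives a -12.0 kcal/mol reaction energy in electronic energy between the minima at the two ends of the path at B3LYP-D3(BJ)/def2-SVP in the gas phase. The reference level gives a -17.5 kcal/mol reaction energy in electronic energy between the minima at the two ends of the path at ωB97M-V/def2-TZVP//B3LYP-D3(BJ)/def2-SVP in the gas phase.

A: The blind forecast of -15.0 kcal/mol for the reaction energy in electronic energy between the minima at the two ends of the path at ωB97M-V/def2-TZVP//B3LYP-D3(BJ)/def2-SVP in the gas phase came out 2.5 kcal/mol too high.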